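The methyl member: `CC(C)/[CH:8]=[S+:3]/[O-:1].C[C:5]#[CH:4]>>CC(C)[C@@H:8]1[S:3][O:1][CH:4]=[C:5]1C`. The 2-furyl member: `CC(C)/[CH:8]=[S+:3]/[O-:1].c1coc([C:5]#[CH:4])c1>>CC(C)[C@@H:8]1[S:3][O:1][CH:4]=[C:5]1c1ccco1`. One class holds both reactions shown: taken from left to right as drawn, either one is a 1,3-dipolar cycloaddition of a sulfine (a thiocarbonyl oxide) to an alkyne.

The methyl member and the 2-furyl member have the same sulfine on the left-hand side: C8 carries an isopropyl group and a hydrogen and is double-bonded to S3, and S3 carries O1, with a formal positive charge on S3 and a formal negative charge on O1. Its partner in each case is a terminal alkyne, in which C4 carries a hydrogen and is triple-bonded to C5. The right-hand side of each reaction is one neutral molecule containing a ring of five atoms, in the order C8, S3, O1, C4, C5. This ring has two bonds that the left-hand side lacks, the new bonds C8-C5 and O1-C4. No bond between labelled atoms is gone: C8-S3 drops to a single bond, C5-C4 drops to a double bond, and the two formal charges are gone. The one changed group is the substituent on C5, a methyl group in the methyl member and a 2-furyl group in the 2-furyl member. On the left-hand side it sits directly on the alkyne carbon C5; on the right-hand side it sits directly on the ring carbon C5, an atom of the new bond C8-C5 and of the double bond C5-C4.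

For both members the reaction energy is taken between the separate, relaxed molecules of the two sides, right-hand side less left-hand side; the four numbers rest on the structures optimised at B3LYP-D3(BJ)/def2-SVP; only the level changes; the reaction energies stay electronic and in the gas phase; reaction energies are ranked with their signs, the more negative being the lower, and not ranked at 1.0 kcal/mol or less apart. The methyl member has a reaction energy of -55.9 kcal/mol at B3LYP/def2-SVP, the 2-furyl member one of -59.3 kcal/mol: a difference of 3.4 kcal/mol, and the 2-furyl member lies lower. The reaction energies at B3LYP-D3(BJ)/def2-SVP are -64.0 kcal/mol (the methyl member) and -68.6 kcal/mol (the 2-furyl member): a difference of 4.6 kcal/mol, and the 2-furyl member lies lower. Run the 2-furyl member's reaction forwards and the methyl member's backwards, on paper: the energy of that exchange is the 2-furyl member's reaction energy less the methyl member's. The shifts from B3LYP/def2-SVP to B3LYP-D3(BJ)/def2-SVP are -8.1 kcal/mol (the methyl member) and -9.3 kcal/mol (the 2-furyl member); the difference between the two changes by 1.2 kcal/mol, from -3.4 kcal/mol to -4.6 kcal/mol. For 566 pairs from 461 reactions of the class, a reaction energy shifts by 8.4 kcal/mol in the median, a difference by 0.7 kcal/mol (sizes only); eight in ten differences change by 1.3 kcal/mol at most; ranking is possible at B3LYP/def2-SVP for 429 pairs: at B3LYP-D3(BJ)/def2-SVP the ranking comes out the same in 390, opposite in 1, too close to call in 38; this pair is part of that count. If the pair is a new one of this class, no correction is applied: the difference at B3LYP/def2-SVP is taken over at B3LYP-D3(BJ)/def2-SVP, and eight times out of ten that misses by 1.3 kcal/mol or less; of the 429 ranked pairs the ranking survives in 390; single reaction energies are shifted at least twice as much, 8.4 kcal/mol against 0.7 kcal/mol in the median; the accuracy of either level is not what these counts test. Carried over unchanged, this pair's difference would be off by 1.2 kcal/mol, within the 1.3 kcal/mol allowed; at B3LYP/def2-SVP as at B3LYP-D3(BJ)/def2-SVP, the lower reaction energy belongs to the 2-furyl member.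

How often such an estimate holds was counted on some computed cases of the class; for further cases it may hold less often.

The def2-SVP basis is too small for the bonds of oxidised sulfur. B3LYP-D3(BJ)/def2-SVP puts the reaction energies too low: on the same geometries ωB97M-V/def2-TZVP gives -50.9 kcal/mol for the methyl member and -55.4 kcal/mol for the 2-furyl member.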